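`CCOC(=O)[C:7]#[N+:8][O-:9].CO[C:1]#[CH:3]`

The ring of the reacting atoms at the saddle point has five members, C7, N8, O9, C1 and C3, and they come from the two molecules of this reaction: `CCOC(=O)[C:7]#[N+:8][O-:9].CO[C:1]#[CH:3]>>CCOC(=O)[c:7]1[n:8][o:9][c:1](OC)[cH:3]1`. As drawn, from left to right, this step is a 1,3-dipolar cycloaddition of a nitrile oxide to an alkyne.

Which atoms meet? In `CCOC(=O)[C:7]#[N+:8][O-:9]` the carbon C7 bears the ester group and is triply bonded to N8, which carries the positive formal charge. N8 is joined to O9, which carries the negative formal charge. In `[CH:3]#[C:1]OC` the carbon C1 bears the methoxy group, the carbon C3 bears a hydrogen, and a triple bond joins the two. The product `CCOC(=O)[c:7]1[cH:3][c:1](OC)[o:9][n:8]1` has C7 bonded to C3 and O9 bonded to C1. So two bonds form, C7-C3 and O9-C1, and the methoxy group ends up on the carbon bonded to O9, the ester group on the carbon bonded to N8.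

Where do the structures behind the energies come from? The saddle point and the minima on both sides were optimised at B3LYP-D3(BJ)/def2-SVP. Each other level here is a single point on those structures. The setting, unless another is named: electronic energy, B3LYP-D3(BJ)/def2-SVP, the gas phase; a barrier is measured from the separated molecules.

What does a change of level do to the barrier of this step? Take PBE0-D3(BJ)/def2-SVP to begin with: it has the basis set of the optimisation under another functional. Going from B3LYP-D3(BJ)/def2-SVP to PBE0-D3(BJ)/def2-SVP//B3LYP-D3(BJ)/def2-SVP, in electronic energy in the gas phase, moves the barrier, counted from the separated molecules, by 0.6 kcal/mol, which counts as about the same. The next level, ωB97M-V/def2-TZVP, differs in functional and in basis set. Going from B3LYP-D3(BJ)/def2-SVP to ωB97M-V/def2-TZVP//B3LYP-D3(BJ)/def2-SVP, in electronic energy in the gas phase, raises the barrier, counted from the separated molecules, by 7.0 kcal/mol.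

How high, then, is the barrier at each level? Keeping the structures of the saddle point and of the minima on both sides as B3LYP-D3(BJ)/def2-SVP gave them, the barrier in electronic energy above the separated molecules in the gas phase is 4.3 kcal/mol at B3LYP-D3(BJ)/def2-SVP, 4.9 kcal/mol at PBE0-D3(BJ)/def2-SVP and 11.3 kcal/mol at ωB97M-V/def2-TZVP.

What remains is the energy between the two sides of the reaction. The calculation places reactants and product apart by a -93.0 kcal/mol reaction energy in electronic energy between the separate, relaxed molecules of the two sides at B3LYP-D3(BJ)/def2-SVP in the gas phase. Next comes a -100.9 kcal/mol reaction energy in electronic energy between the separate, relaxed molecules of the two sides at PBE0-D3(BJ)/def2-SVP//B3LYP-D3(BJ)/def2-SVP in the gas phase. The third entry is a -98.1 kcal/mol reaction energy in electronic energy between the separate, relaxed molecules of the two sides at ωB97M-V/def2-TZVP//B3LYP-D3(BJ)/def2-SVP in the gas phase.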